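The methoxymethyl member is `COC[C@H:3]([CH:5]=[CH2:6])[O:2][C:7]#[N:1]>>COC/[CH:3]=[CH:5]/[CH2:6][N:1]=[C:7]=[O:2]`, and the phenyl member is `c1ccc([C@H:3]([CH:5]=[CH2:6])[O:2][C:7]#[N:1])cc1>>c1ccc(/[CH:3]=[CH:5]/[CH2:6][N:1]=[C:7]=[O:2])cc1`.

As drawn, from left to right, either reaction is a [3,3]-sigmatropic rearrangement of an allylic cyanate or thiocyanate to an isocyanate or isothiocyanate.

Same in both members, labels included: each reactant is an allylic cyanate. C3 is a stereocentre carrying one hydrogen, the vinyl group made of C5 and C6, and the oxygen O2 of the cyanate group, where C7 sits between O2 and N1 and is triple-bonded to N1. The bonds drawn as made and broken are also shared: N1-C6 forms and O2-C3 breaks. Inside the frame, C3-C5 rises to a double bond, C5-C6 drops to a single bond, C7-O2 rises to a double bond, and N1-C7 goes from triple to double. At the transition state the reacting atoms form a ring of six atoms. The one thing changed is the group on C3: in the methoxymethyl member it is a methylene carrying a methoxy group, and in the phenyl member it is a benzene ring attached through one ring carbon. Either way the group sits directly on a reacting atom, the one at which O2-C3 breaks. Each product is an isocyanate, with N1 on the methylene carbon C6 and the group on C3, at one end of a double bond drawn trans.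

The barriers are given in electronic energy, all of them at B3LYP-D3(BJ)/def2-SVP; each structure is the one optimised in the gas phase, with the solvent model added by a single-point calculation; for either member a barrier is the height above the reactant at its lowest located minimum; gaps of 1.0 kcal/mol or less are left uncalled.

In the gas phase one finds a barrier of 13.3 kcal/mol for the methoxymethyl member and of 9.2 kcal/mol for the phenyl member; the gap is 4.1 kcal/mol, and the lower barrier is the phenyl member's.

In a conductor-like polarizable continuum model of toluene the calculation gives 12.6 kcal/mol for the methoxymethyl member and 7.4 kcal/mol for the phenyl member; between the two lies a gap of 5.2 kcal/mol, the phenyl member being the lower.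

The change from the gas phase to the conductor-like model of toluene moves the methoxymethyl member's barrier by -0.7 kcal/mol and the phenyl member's by -1.8 kcal/mol; the gap between the two, counted as the phenyl member's barrier less the methoxymethyl member's, changes from -4.1 kcal/mol to -5.2 kcal/mol, by 1.1 kcal/mol.

Among 212 counted pairs that 155 reactions of the class form, a barrier's move has a median size of 0.6 kcal/mol, a gap's move one of 0.4 kcal/mol, and eight of ten gaps move by no more than 1.0 kcal/mol; 144 of the pairs have a gap that is called in the gas phase: in the conductor-like model of toluene the order is kept in 140 of these, turned round in none and too close to call in 4; this pair is among those counted.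

Where a further pair of the class comes in, carry the gap over from the gas phase to the conductor-like model of toluene unchanged and allow 1.0 kcal/mol, which covers eight cases of ten; a single barrier moves further, though by less than twice as much: 0.6 kcal/mol in the median against 0.4 kcal/mol; these numbers leave aside how near the continuum model comes to the truth.

With 1.1 kcal/mol, the move of this pair's gap lies beyond the allowance of 1.0 kcal/mol; the pair's order holds: the phenyl member has the lower barrier in the gas phase and in the conductor-like model of toluene.

How often such an estimate holds was counted on some computed cases of the class; for further cases it may hold less often.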